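`Fc1cc(F)cc([C@H:4]2[CH:7]=[CH:1][S:3]2)c1`

S3-C4 is the one bond to break in `Fc1cc(F)cc([C@H:4]2[CH:7]=[CH:1][S:3]2)c1>>Fc1cc(F)cc(/[CH:4]=[CH:7]/[CH:1]=[S:3])c1`.

The step drawn here, read from left to right, is a four-electron ring opening of a 2H-thiete.

What is the molecule on the left? It is `Fc1cc(F)cc([C@H:4]2[CH:7]=[CH:1][S:3]2)c1`, a four-membered ring of one sulfur atom and three carbon atoms. Read round the ring, the atoms run S3, C1, C7, C4, and C1 and C7 share the ring's double bond.

What sits at these atoms? C4 is the saturated ring carbon and a stereocentre, carrying one hydrogen and a phenyl ring with fluorine atoms at both meta positions. C7 and C1 carry one hydrogen each, and S3 carries nothing beyond its two ring bonds.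

What is the molecule on the right? It is `Fc1cc(F)cc(/[CH:4]=[CH:7]/[CH:1]=[S:3])c1`, an open chain and a thioaldehyde: the aryl group on C4, then C7, then C1, with S3 as the terminal atom on C1. The aryl group and C1 are drawn trans across C7-C4, and C4 is a stereocentre no longer.

What becomes of the other bonds along the chain? No pair of atoms is newly joined. S3-C1 rises to a double bond, C7-C4 rises to a double bond, and C1-C7 drops to a single bond.

The two levels differ in how the energy is computed, not in the structures: the geometries are those of B3LYP-D3(BJ)/def2-SVP; the comparison is of electronic energies in the gas phase; a reaction energy is the difference between the reactant and the product, each at its lowest located minimum.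

At M06-2X/def2-TZVP this step's reaction energy is -8.2 kcal/mol; at ωB97M-V/def2-TZVP it is -6.2 kcal/mol: the reaction energy shifts by +2.0 kcal/mol.

Over 106 counted steps of this class, the same change of level shifts the reaction energy by +1.4 kcal/mol in the median, by +0.6 kcal/mol to +2.1 kcal/mol in eight of ten; among those counted, this step lies inside that span.

For a further step in this class, the class's rule gives that step's reaction energy at ωB97M-V/def2-TZVP as the one at M06-2X/def2-TZVP plus 1.4 kcal/mol, allowing 0.8 kcal/mol, that span's farthest reach from its median; the margin tells how well the one level can stand in for the other in this class, not how accurate either is; a margin of more than half the median (0.8 kcal/mol on 1.4 kcal/mol) leaves the sign of the shift settled in eight cases of ten and its size open between +0.6 kcal/mol and +2.1 kcal/mol: what carries over is which way, not how far.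

On this step: -8.2 kcal/mol plus 1.4 kcal/mol gives -6.8 kcal/mol; at ωB97M-V/def2-TZVP the calculation gives -6.2 kcal/mol; the difference, 0.6 kcal/mol, is inside the margin; without the median shift the two values lie 2.0 kcal/mol apart.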